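`Clc1ccccc1[C@@:1]12[CH:5]=[CH:10][C@@H:3]([CH:8]=[CH:4]1)[CH2:9][CH2:2]2>>Clc1ccccc1-[c:1]1[cH:5][cH:10][cH:3][cH:8][cH:4]1.[CH2:9]=[CH2:2]`

`N#Cc1cccc([C@@:1]23[CH:5]=[CH:10][C@@H:3]([CH:8]=[CH:4]2)[CH2:9][CH2:2]3)c1>>N#Cc1cccc(-[c:1]2[cH:5][cH:10][cH:3][cH:8][cH:4]2)c1.[CH2:9]=[CH2:2]`

As drawn, from left to right, either reaction is a retro-Diels-Alder loss of an alkene from a bicyclooctadiene to an arene.

The single change between the two structures is the aryl group on C1. The 2-chlorophenyl member carries a phenyl ring with chlorine on the ring carbon next to the one bonded to C1. The 3-cyanophenyl member carries a phenyl ring with a cyano group one ring carbon along from that position. C1 is an atom that loses a bond in the reaction, and the aryl group stays attached to it. The chlorine and the cyano group stand out on that aryl ring, on atoms that neither gain nor lose a bond.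

The rest of the drawing is common to both members. Each molecule has two bridgehead carbons: C1, and C3, which bears a hydrogen. Three bridges join them: C5-C10 and C8-C4, each drawn as a double bond, and the saturated bridge of the two methylene carbons C2 and C9. Two bonds break: C1-C2 and C3-C9, the links from the bridgeheads to the saturated bridge. The drawing forms no bond between atoms that were apart. C9-C2 rises to a double bond, and that bridge leaves as ethene. The atoms C1, C5, C10, C3, C8 and C4 stay joined in their ring, which is drawn as an arene in the product. The 2-chlorophenyl member gives a biphenyl that keeps its chlorine, the 3-cyanophenyl member a biphenyl that keeps its cyano group, and ethene is the second product of both.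

No structure is optimised anew for the other kind of energy: geometries and harmonic frequencies are those of B3LYP-D3(BJ)/def2-SVP; the two barriers have the same kind of zero: the reactant at its lowest located minimum; which barrier is the lower is said only for gaps over 1.0 kcal/mol; every barrier below is computed at B3LYP-D3(BJ)/def2-SVP in the gas phase; 298.15 K and 1 atm, ideal gas, are the conditions of the free energies.

The barriers in electronic energy are 29.0 kcal/mol for the 2-chlorophenyl member and 26.7 kcal/mol for the 3-cyanophenyl member: the 3-cyanophenyl member has the lower barrier, by 2.3 kcal/mol.

For the 2-chlorophenyl member the barrier in free energy is 25.5 kcal/mol, for the 3-cyanophenyl member it is 23.8 kcal/mol: the two lie 1.7 kcal/mol apart, and the 3-cyanophenyl member has the lower barrier.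

The 2-chlorophenyl member's barrier moves by -3.5 kcal/mol from electronic energy to free energy, the 3-cyanophenyl member's by -2.9 kcal/mol: the gap (the 3-cyanophenyl member's barrier less the 2-chlorophenyl member's) goes from -2.3 kcal/mol to -1.7 kcal/mol and so moves by 0.6 kcal/mol.

Across 130 counted pairs of 110 reactions in this class, the median size of a barrier's move is 2.9 kcal/mol, that of a gap's move 0.2 kcal/mol; 0.6 kcal/mol or less is the move of eight gaps in ten; taken over the 61 pairs whose gap is called in electronic energy: the same order in free energy in 60, the other order in none, too close to call in 1; this pair is one of those counted.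

If a further pair of this class is in question, the gap in free energy is usually found within 0.6 kcal/mol of the gap in electronic energy; the barriers themselves move at least twice as far: 2.9 kcal/mol in the median against 0.2 kcal/mol; these numbers leave aside how near the harmonic treatment comes to the truth.

This pair's gap moves by 0.6 kcal/mol, within the allowance of 0.6 kcal/mol; and the order stands: the lower barrier is the 3-cyanophenyl member's in electronic energy and in free energy.

How often such an estimate holds was counted on some computed cases of the class; for further cases it may hold less often.

Outside that comparison, on the same geometries, the more reliable ωB97M-V/def2-TZVP gives electronic barriers of 35.8 kcal/mol for the 2-chlorophenyl member and 34.1 kcal/mol for the 3-cyanophenyl member.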